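Notes to self on this step. The forecaster had the structures, the bonds that change, the level and the medium, and it had no number from the calculation. Everything it said comes from the drawing alone, so I start there too.

The step as drawn: `CC[C:2]#[N+:1][CH2-:9].CS[C:3](C)=[CH2:4]>>CC[C:2]1=[N:1][CH2:9][C@@:3](C)(SC)[CH2:4]1`. The step drawn here, read from left to right, is a 1,3-dipolar cycloaddition of a nitrile ylide to an alkene. Partner A is `[CH2-:9][N+:1]#[C:2]CC`, which bears N1, C2 and C9, and partner B is `[CH2:4]=[C:3](C)SC`, which bears C3 and C4.

Reading the drawing first. In partner A, N1 stands between C2, which carries the ethyl group, and C9, a methylene end. N1 has a formal positive charge and C9 a formal negative one. In partner B, C3 carries a methyl group and a methylthio group, and C4 is a methylene end. C3 and C4 share a double bond, and C4-C3 drops to a single bond in the product. Two bonds have to form, C2-C4 and C9-C3. The product has a five-membered ring with a carbon-nitrogen double bond in it.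

Now the forecast, starting with the barrier. The forecaster thought partner A electron-rich, and it thought the same of partner B. It reasoned that this pairing was a poor polarity match, which should push the barrier up somewhat. The forecaster reasoned that a very reactive dipole and a strongly exothermic ring closure should work the other way. It thought the methylthio group could stabilise the centre at C3 by lone-pair donation. The forecaster concluded with one figure for the free-energy barrier above the complex of the partners.

On the geometry, the forecaster reasoned that C2 was the acceptor end of the dipole. It expected the alkene's donor orbital to be largest at C4. The forecaster expected C2-C4 to be the tighter contact at the saddle point for that reason. C9-C3 was expected to stay longer, since C3 would be becoming quaternary between its methyl and methylthio groups. The forecaster reasoned that a strongly downhill reaction of a reactive dipole should have an early transition state on the reactant side.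

Now the calculation. The path runs in one stage. How far apart are the reacting carbons at the saddle point? The optimised structure has C2-C4 at 2.37 Å at the transition state. The forecast of 2.15 Å for C2-C4 is 0.22 Å shorter than the calculated value. For the second new bond, the same structure has C9-C3 at 2.59 Å. The forecast of 2.55 Å for C9-C3 is 0.04 Å shorter than the calculated value and counts as a hit. The finished ring has C2-C4 at 1.52 Å at the product end of the path and C9-C3 at 1.56 Å.

Next, how far the bonding has come. A note on terms: by bond order is meant the Wiberg bond order in the IAO basis, by charge the IAO charge, at B3LYP-D3(BJ)/def2-SVP. The new bonds show C2-C4 with a bond order of 0.25 at the transition state and C9-C3 with a bond order of 0.20. The bonds that exist from the start show C4-C3 with a bond order of 1.67 and C9-N1 with a bond order of 1.46. As progress, C2-C4 stands at 25% of its change in bond order, and C9-C3 stands at 21% of its change in bond order. On average the two forming bonds stand at 23% of their change in bond order. The blind forecast that the transition state would be early holds: the saddle point is early.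

On to energies, and one convention to keep in mind for all of them: unless the sentence names something else, read every energy as free energy (harmonic, 1 atm) at ωB97M-V/def2-TZVP on geometries from B3LYP-D3(BJ)/def2-SVP in the gas phase and every barrier as measured from the complex of the two partners. The frontier orbitals come first. Partner A has the HOMO of partner A at -5.3 eV at B3LYP-D3(BJ)/def2-SVP and the LUMO of partner A at -0.1 eV at B3LYP-D3(BJ)/def2-SVP. Partner B has the HOMO of partner B at -5.8 eV at B3LYP-D3(BJ)/def2-SVP and the LUMO of partner B at 0.1 eV at B3LYP-D3(BJ)/def2-SVP. Pairing them across, the gap from the HOMO of partner A to the LUMO of partner B at B3LYP-D3(BJ)/def2-SVP, 5.4 eV, is smaller than the gap from the HOMO of partner B to the LUMO of partner A at B3LYP-D3(BJ)/def2-SVP, 5.7 eV.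

What does it cost to bend the two molecules into their saddle-point shapes? The electronic distortion energy of partner A at B3LYP-D3(BJ)/def2-SVP in the gas phase, 9.2 kcal/mol, is larger than that of partner B, 6.3 kcal/mol. Against that cost stands an electronic interaction energy of -12.3 kcal/mol between the two distorted partners at the transition state at B3LYP-D3(BJ)/def2-SVP in the gas phase.

For the whole step, the calculation has a reaction energy of -62.8 kcal/mol at ωB97M-V/def2-TZVP//B3LYP-D3(BJ)/def2-SVP in the gas phase, in free energy (harmonic, 1 atm), between the minima at the two ends of the path.

Last comes the height of the climb itself, from the complex of the partners. Keeping the structures of the saddle point and of the minima on both sides as B3LYP-D3(BJ)/def2-SVP gave them, the barrier in free energy (harmonic, 1 atm) above the complex of the two partners in the gas phase is 12.6 kcal/mol at B3LYP-D3(BJ)/def2-SVP, 14.8 kcal/mol at M06-2X/def2-TZVP, 15.0 kcal/mol at ωB97X-D/6-311+G(d,p), 15.6 kcal/mol at ωB97X-D/def2-TZVP and 14.0 kcal/mol at ωB97M-V/def2-TZVP. The blind forecast of 17.0 kcal/mol for the barrier in free energy (harmonic, 1 atm) above the complex of the two partners at ωB97M-V/def2-TZVP//B3LYP-D3(BJ)/def2-SVP in the gas phase lies 3.0 kcal/mol over the calculated value.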